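Two bonds have to be made in `C1CC1[N+:8](=[CH2:9])[O-:1].CN(C)/[CH:4]=[CH:2]/C#N>>CN(C)[C@H:4]1[CH2:9][N:8](C2CC2)[O:1][C@@H:2]1C#N`: C9-C4 forms, and O1-C2 forms. The drawn double bonds give way to make room for them: C9-N8 drops to a single bond, and C4-C2 drops to a single bond. Let us read the partners off the board. On the left, C9 is a methylene end joined to N8, N8 carries the formal positive charge and a three-membered carbon ring, and O1 carries the formal negative charge. On the right, C4 bears the dimethylamino group and C2 bears the cyano group. On the product side, O1, N8, C9, C4 and C2 stand in a five-membered ring, and the three-membered ring stays on N8.

As drawn, from left to right, this step is a 1,3-dipolar cycloaddition of a nitrone to an alkene.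

At the saddle point the reacting atoms form a ring of five atoms, and this saddle point is the endo one, with the cyano group as the reference. We take the saddle point and the minima on both sides as optimised at B3LYP-D3(BJ)/def2-SVP, and every other level is a single point on those structures. Here the level is B3LYP-D3(BJ)/def2-SVP in the gas phase, energies are told in electronic energy and a barrier is measured from the separated molecules, save where something else is named.

Now we can put our questions to this one saddle point. What does going to another level do to its barrier, in which direction, and by how much? We begin with the level that keeps the basis set. Set against B3LYP-D3(BJ)/def2-SVP, B3LYP/def2-SVP//B3LYP-D3(BJ)/def2-SVP raises the barrier, counted from the separated molecules, by 8.7 kcal/mol; both barriers are in electronic energy in the gas phase. Next on the board is the level with another functional and another basis set. Set against B3LYP-D3(BJ)/def2-SVP, M06-2X/6-311+G(d,p)//B3LYP-D3(BJ)/def2-SVP raises the barrier, counted from the separated molecules, by 5.5 kcal/mol; both barriers are in electronic energy in the gas phase.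

With the shifts written down, how high is the barrier itself at each level? One set of structures, the saddle point and the minima on both sides as optimised at B3LYP-D3(BJ)/def2-SVP, gives a barrier in electronic energy above the separated molecules in the gas phase of 18.1 kcal/mol at B3LYP-D3(BJ)/def2-SVP, 26.8 kcal/mol at B3LYP/def2-SVP and 23.6 kcal/mol at M06-2X/6-311+G(d,p).

We still have the other end of the path to write up, the ring against the two starting molecules. What energy does the step carry there, level by level? We start from the level of the optimisation, where the step has a reaction energy of -13.0 kcal/mol at B3LYP-D3(BJ)/def2-SVP in the gas phase, in electronic energy, between the separate, relaxed molecules of the two sides. On the same structures, the next entry on the board is a reaction energy of -4.9 kcal/mol at B3LYP/def2-SVP//B3LYP-D3(BJ)/def2-SVP in the gas phase, in electronic energy, between the separate, relaxed molecules of the two sides. Our last entry is a reaction energy of -20.9 kcal/mol at M06-2X/6-311+G(d,p)//B3LYP-D3(BJ)/def2-SVP in the gas phase, in electronic energy, between the separate, relaxed molecules of the two sides.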